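`C[N:3]1[C:5](=[O:6])[C:4](=O)[C:7](Cl)=[C:8]1c1c(F)c(F)c(F)c(F)c1F>>C/[N:3]=[C:8](\c1c(F)c(F)c(F)c(F)c1F)[C:7](Cl)=[C:4]=O.[C-:5]#[O+:6]`

`C[N:3]1[C:5](=[O:6])[C:4](=O)[C:7](Cl)=[C:8]1C1OCCO1>>C/[N:3]=[C:8](\C1OCCO1)[C:7](Cl)=[C:4]=O.[C-:5]#[O+:6]`

Each of the two reactions drawn here, read from left to right, is a loss of carbon monoxide from a pyrrole-2,3-dione to an imidoylketene.

Both reactions start from the same five-membered ring, made of N3, C5, C4, C7 and C8. A methyl group stands on N3. C5 and C4 are neighbouring carbonyl carbons, C5 with its oxygen O6 and C4 with an oxygen of its own. C7 carries a chlorine atom and is double-bonded to C8. The pentafluorophenyl member and the 1,3-dioxolan-2-yl member undergo the same bond changes. N3-C5 breaks and C5-C4 breaks, so C5 leaves the ring with O6 as carbon monoxide. No new bond joins atoms that were apart. What remains of the ring opens into a chain: N3-C8 rises to a double bond, C7-C8 drops to a single bond, and C4-C7 rises to a double bond; in the departing carbon monoxide, C5-O6 rises to a triple bond.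

The one thing changed is the group on C8. In the pentafluorophenyl member it is a benzene ring with fluorine on all five free carbons, joined to C8 through its sixth carbon. In the 1,3-dioxolan-2-yl member it is a saturated five-membered ring with two oxygens, joined to C8 through the carbon between those oxygens. C8 has no breaking bond of its own, and it stands directly next to N3, one end of N3-C5. The other product is the imidoylketene: N3 keeps its methyl group, C8 keeps the varied group, C7 keeps its chlorine, and C4 keeps its oxygen, with C7, C4 and that oxygen in a row.

Two barriers that lie 1.0 kcal/mol or less apart count as too close to call; all barriers here are electronic energies in the gas phase; the zero of both barriers is the reactant at its lowest located minimum; the energies at both levels rest on the geometries optimised at B3LYP-D3(BJ)/def2-SVP.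

The pentafluorophenyl member's barrier stands at 48.2 kcal/mol and the 1,3-dioxolan-2-yl member's at 52.4 kcal/mol at B3LYP-D3(BJ)/def2-SVP; the pentafluorophenyl member's is the lower by 4.2 kcal/mol.

For the pentafluorophenyl member the barrier at B3LYP-D3(BJ)/def2-TZVP is 43.1 kcal/mol, for the 1,3-dioxolan-2-yl member it is 47.8 kcal/mol; the gap is 4.7 kcal/mol, and the lower barrier is the pentafluorophenyl member's.

Going from B3LYP-D3(BJ)/def2-SVP to B3LYP-D3(BJ)/def2-TZVP, the barrier of the pentafluorophenyl member moves by -5.1 kcal/mol, that of the 1,3-dioxolan-2-yl member by -4.6 kcal/mol: the gap (the 1,3-dioxolan-2-yl member's barrier less the pentafluorophenyl member's) goes from +4.2 kcal/mol to +4.7 kcal/mol and so moves by 0.5 kcal/mol.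

Over 218 counted pairs, made of 155 reactions of this class, barriers move by 5.1 kcal/mol in the median, gaps by 0.3 kcal/mol, each taken without its sign; in eight of ten pairs the gap moves by 0.5 kcal/mol at most; the order that is called at B3LYP-D3(BJ)/def2-SVP, in 152 pairs, stands at B3LYP-D3(BJ)/def2-TZVP in 139, is turned round in none and is too close to call in 13; this pair is among those counted.

For a further pair of this class, take the gap at B3LYP-D3(BJ)/def2-SVP as the estimate of the gap at B3LYP-D3(BJ)/def2-TZVP, usually to within 0.5 kcal/mol; a barrier by itself moves by 5.1 kcal/mol in the median, at least twice as far as a gap (0.3 kcal/mol); what is counted is what the change of level does to a pair's gap, not the error of either level.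

This pair's gap moves by 0.5 kcal/mol, within the allowance of 0.5 kcal/mol; the pair's order holds: the pentafluorophenyl member has the lower barrier at B3LYP-D3(BJ)/def2-SVP and at B3LYP-D3(BJ)/def2-TZVP.

How often such an estimate holds was counted on some computed cases of the class; for further cases it may hold less often.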